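A: Start with what is drawn, the 3,5-difluorophenyl member: `Fc1cc(F)cc([CH2:10]/[CH:7]=[CH:5]\[CH:6]=[CH:11]/[CH:1]=[CH2:8])c1>>Fc1cc(F)cc(/[CH:10]=[CH:7]/[CH:5]=[CH:6]\[CH:11]=[CH:1]/[CH3:8])c1`. C10 carries the aryl ring and H10. C8 is the methylene end of the triene, and C7 is the alkene carbon next to C10.

B: And the other member?

A: The cyclobutyl member, `[CH2:8]=[CH:1]/[CH:11]=[CH:6]\[CH:5]=[CH:7]/[CH2:10]C1CCC1`, carries the triene chain too, with a cyclobutyl group on C10.

B: So the change sits directly on a reacting atom?

A: Yes. H10 leaves C10 and lands on C8. H10-C10 breaks and H10-C8 forms. C10-C7, C5-C6 and C11-C1 rise to double bonds, while C7-C5, C6-C11 and C1-C8 drop to single bonds.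

B: What would one expect from the structures alone?

A: The forecaster reasoned that the aryl ring would conjugate with the p orbital developing at C10. It expected the benzylic carbon to have a weakened bond to H10. It expected the meta fluorines to dampen that help slightly. The cyclobutyl group should offer only a weak effect and no true conjugation. The forecaster concluded that the aryl member would have the lower barrier, and it guessed a gap reduced a little by the fluorines. The level is ωB97M-V/def2-TZVP//B3LYP-D3(BJ)/def2-SVP in the gas phase and the energies are given in electronic energy, unless something else is named; a barrier is counted from the reactant at its lowest located minimum. On the direction, the blind forecast that the 3,5-difluorophenyl member would have the lower barrier holds: the barrier in electronic energy above the reactant at its lowest located minimum at ωB97M-V/def2-TZVP//B3LYP-D3(BJ)/def2-SVP in the gas phase for the cyclobutyl member, 26.9 kcal/mol, is higher than that for the 3,5-difluorophenyl member, 25.0 kcal/mol. The blind forecast of 2.5 kcal/mol for the gap by which the 3,5-difluorophenyl member would lie below the other, both barriers taken in electronic energy above the reactant at its lowest located minimum at ωB97M-V/def2-TZVP//B3LYP-D3(BJ)/def2-SVP in the gas phase, came out 0.6 kcal/mol too large, which counts as a hit.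

B: Member to member, what is the gap?

A: The barrier in electronic energy above the reactant at its lowest located minimum at ωB97M-V/def2-TZVP//B3LYP-D3(BJ)/def2-SVP in the gas phase of the 3,5-difluorophenyl member lies 1.9 kcal/mol below that of the cyclobutyl member.

B: The group stands on C10. How do H10-C10 and H10-C8 look at each transition state?

A: Bond orders are Wiberg bond orders in the IAO basis, at B3LYP-D3(BJ)/def2-SVP. In the optimised structures, H10-C10 at the transition state of the 3,5-difluorophenyl member, 1.34 Å, is shorter than H10-C8, 1.41 Å, and H10-C10 at the transition state of the cyclobutyl member, 1.35 Å, is shorter than H10-C8, 1.39 Å.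

B: And how far has each bond come?

A: At the transition state of the 3,5-difluorophenyl member, H10-C10 and H10-C8 are about equally far along, and H10-C10 and H10-C8 are about equally far along at the transition state of the cyclobutyl member. Set side by side, the two members are about the same in the H10-C8 distance, the H10-C10 distance, the mean share of their change in bond order that the two forming and breaking bonds have made and the synchronicity, all at the transition state. The transition state is central in both members.

B: Where does the step end?

A: The reaction energy in electronic energy between the separate, relaxed molecules of the two sides at ωB97M-V/def2-TZVP//B3LYP-D3(BJ)/def2-SVP in the gas phase for the 3,5-difluorophenyl member, -4.6 kcal/mol, is lower than that for the cyclobutyl member, -2.7 kcal/mol.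

B: And the barriers from the geometry method itself?

A: The barrier in electronic energy above the reactant at its lowest located minimum at B3LYP-D3(BJ)/def2-SVP in the gas phase for the 3,5-difluorophenyl member, 18.1 kcal/mol, is lower than that for the cyclobutyl member, 20.7 kcal/mol.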